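`C/[N:6]=[CH:8]/[CH:4]=[CH:5]\[O:7][SiH:2](C)C>>C[N:6](/[CH:8]=[CH:4]\[CH:5]=[O:7])[SiH:2](C)C`

`C[SiH:2](C)[O:7]/[CH:5]=[CH:4]\[CH:8]=[N:6]\c1ccccc1>>C[SiH:2](C)[N:6](c1ccccc1)/[CH:8]=[CH:4]\[CH:5]=[O:7]`

The two reactions shown share their class: either one, taken from left to right as drawn, is a 1,5-shift of a silyl group from oxygen to nitrogen.

The methyl member and the phenyl member share a chain of five atoms, N6, C8, C4, C5 and O7, and a dimethylsilyl group whose silicon, Si2, also carries one hydrogen. On the left-hand side of each reaction stands an open-chain molecule with an imine nitrogen, N6, at one end of that chain and a silylated oxygen, O7, at the other. On the right-hand side stands an open-chain isomer with a silylated nitrogen, N6, at one end and a carbonyl oxygen, O7, at the other. The right-hand side has the N6-Si2 bond, and the O7-Si2 bond is gone. Along the chain, C8-C4 and C5-O7 each rise to a double bond, while N6-C8 and C4-C5 each drop to a single bond. The one group that is changed is the group on N6: a methyl group in the methyl member, a phenyl group in the phenyl member. On both sides of both reactions, this group is bonded directly to N6, an atom whose bonds change.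

Right-hand side less left-hand side, taken between the reactant and the product, each at its lowest located minimum: that is either member's reaction energy; neither the kind of energy nor the level changes: each number is an electronic reaction energy at B3LYP-D3(BJ)/def2-SVP; the structures of reactants and products were optimised once, in the gas phase, and both media use them; which member has the lower, that is the more negative, reaction energy is said only for differences above 1.0 kcal/mol. Taken in the gas phase, the reaction energy is -0.8 kcal/mol in the methyl member's case and 1.7 kcal/mol in the phenyl member's; the difference comes to 2.5 kcal/mol, and the lower value belongs to the methyl member. In a conductor-like polarizable continuum model of toluene the reaction energy of the methyl member is -1.7 kcal/mol and that of the phenyl member 1.1 kcal/mol; the methyl member's reaction energy is the lower of the two, by 2.8 kcal/mol. The difference, the phenyl member's reaction energy less the methyl member's, is what a formal exchange would cost or give: the phenyl member's reaction forwards together with the methyl member's backwards. The step from the gas phase to the conductor-like model of toluene changes the reaction energy of the methyl member by -0.9 kcal/mol and that of the phenyl member by -0.6 kcal/mol; with its sign, the difference is +2.5 kcal/mol before and +2.8 kcal/mol after the change, 0.3 kcal/mol apart. Within the class (32 counted pairs from 35 reactions), by size, reaction energies shift by 0.6 kcal/mol in the median and differences change by 0.3 kcal/mol; eight in ten differences change by no more than 0.6 kcal/mol; for the 20 pairs that can be ranked in the gas phase, the ranking in the conductor-like model of toluene is the same in 19, reversed in none and too close to call in 1; this pair is part of that count. On a further pair from this class, estimate the difference in the conductor-like model of toluene by the one in the gas phase; eight times out of ten the two lie within 0.6 kcal/mol; the ranking is kept in 19 of 20 ranked pairs; for a single reaction energy the median shift is 0.6 kcal/mol, two times the difference's 0.3 kcal/mol or more; whether the continuum model is right in itself, these counts do not say. This pair: a change of 0.3 kcal/mol in the difference, within the 0.6 kcal/mol that covers eight pairs in ten; in the gas phase as in the conductor-like model of toluene, the lower reaction energy belongs to the methyl member.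

How often such an estimate holds was counted on some computed cases of the class; for further cases it may hold less often.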